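`Fc1cccc(C(c2cccc(F)c2)[S@@H+:6][SiH2-:2])c1`

You have one bond to make, Si2-H6, and one bond to break, S6-H6, and the reaction as drawn lays out both: `Fc1cccc(C(c2cccc(F)c2)[S@@H+:6][SiH2-:2])c1>>Fc1cccc(C(c2cccc(F)c2)[S:6][SiH3:2])c1`. As drawn, from left to right, this step is a shift of a hydrogen from sulfur to silicon in the Lewis adduct of a silylene with a single thiol molecule, the second half of the insertion into the S-H bond, computed in the gas phase.

What do you see on the left? Start at S6. This sulfur carries three bonds, to H6, to Si2 and to a carbon outside the reacting set, and the drawing gives it a formal positive charge. Now look at Si2. This silicon also has three bonds, to S6 and to two hydrogens of its own, and it carries a formal negative charge. What hangs on the carbon at S6? That carbon bears one hydrogen and two aromatic rings, and each ring has a single fluorine in the meta position relative to it. And the right side? Here S6 has two bonds, to that same carbon and to Si2, and it carries no formal charge. Si2 has four bonds, to S6, to its two original hydrogens and to the former H6. Three hydrogens now stand on this silicon, and it carries no formal charge either. The left side holds its plus and its minus on two bonded atoms, and the net charge of the molecule is zero on both sides.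

All barriers rest on electronic energies from B3LYP-D3(BJ)/def2-SVP; the zero of every barrier is the reactant at its lowest located minimum; the structures are the gas-phase ones throughout, and a solvent model is laid on them in single-point calculations. For this step the calculation gives a barrier of 14.8 kcal/mol in the gas phase and of 18.8 kcal/mol in a conductor-like polarizable continuum model of acetonitrile, a shift of +4.0 kcal/mol with the change of medium. In the class as counted, 141 steps, eight of ten shifts lie from +2.8 kcal/mol to +4.6 kcal/mol, around a median of +3.7 kcal/mol; this step, itself counted, lies within that span. As for a further step of this class, the barrier in the gas phase plus 3.7 kcal/mol serves as the estimate of the one in the conductor-like model of acetonitrile, in most cases within 0.9 kcal/mol, the farthest that the span runs from its median; no error of a continuum model is in that margin, only the spread of the shift. On the present step 14.8 kcal/mol plus 3.7 kcal/mol comes out at 18.5 kcal/mol; the barrier computed in the conductor-like model of acetonitrile is 18.8 kcal/mol; the two lie 0.3 kcal/mol apart, inside the margin; had nothing been added, 4.0 kcal/mol would lie between the two.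

How often such an estimate holds was counted on some computed cases of the class; for further cases it may hold less often.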